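Let us start with what the drawing tells us. In `C/[CH:2]=[C:3](\N)[C@H:1](C)[CH:5]=O` the carbon C1 carries a methyl group, a hydrogen and the formyl carbon C5, and it is joined to C3. C3 bears the amino group and is doubly bonded to C2, which has a methyl group of its own. So C1, C3 and C2 make a three-carbon chain with the amino group on the middle atom and a methyl group at each end, and the formyl group hangs on one end.

In the product `C[C@H:2]([CH:5]=O)/[C:3](N)=[CH:1]\C` the formyl group sits on the other end. Reading the change off the two drawings: C1-C5 breaks, C5-C2 forms, C3-C2 drops to a single bond, and C1-C3 rises to a double bond. At the saddle point the reacting atoms C1, C3, C2 and C5 form a ring of four atoms.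

Now we need an energy, and with it a convention: the level is B3LYP-D3(BJ)/def2-SVP in the gas phase and the energies are given in electronic energy, unless something else is named; a barrier is counted from the minimum at the reactant end of the path. All structures along this step, the saddle point and its two neighbouring minima, were optimised there, and every other level is a single point on them.

What is open for us? How high is the climb for moving a formyl group across this chain? What does the dispersion term do to it? And what does a change of level do to the number we write on the board?

We take the dispersion term to begin with: at B3LYP-D3(BJ)/def2-SVP, in electronic energy, the D3(BJ) dispersion term moves the barrier, counted from the minimum at the reactant end of the path, by 0.0 kcal/mol, which counts as about the same.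

Next comes the other level, where set against B3LYP-D3(BJ)/def2-SVP, ωB97M-V/def2-TZVP//B3LYP-D3(BJ)/def2-SVP raises the barrier, counted from the minimum at the reactant end of the path, by 1.7 kcal/mol, both in electronic energy in the gas phase.

With the shifts on the board we can write the barriers themselves beside them: on the geometries optimised at B3LYP-D3(BJ)/def2-SVP, the saddle point's and those of the minima on both sides, the barrier in electronic energy above the minimum at the reactant end of the path in the gas phase comes to 46.2 kcal/mol at B3LYP-D3(BJ)/def2-SVP, 46.2 kcal/mol at B3LYP/def2-SVP and 47.9 kcal/mol at ωB97M-V/def2-TZVP.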